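`CC/[C:8](=[N:2]\c1cccnc1)[N:7](C)[C:4](C)=O`

Let us look at what sits around the reacting atoms. C8 carries an ethyl group, a double bond to N2 and a single bond to N7. N2 bears the pyridyl ring. N7 bears a methyl group and the acetyl group, whose carbonyl carbon is C4. We write the step on the board as `CC/[C:8](=[N:2]\c1cccnc1)[N:7](C)[C:4](C)=O>>CC/[C:8]([N:2](c1cccnc1)[C:4](C)=O)=[N:7]\C`. The step drawn here, read from left to right, is a 1,3-shift of an acyl group between the two nitrogens of an amidine. Reading the two sides against each other, we see C4-N7 break and C4-N2 form, while N7-C8 rises to a double bond and C8-N2 drops to a single bond. The ethyl group stays on C8, the methyl group stays on N7, and the pyridyl ring stays on N2.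

How high should this climb be, judged from the structures alone? The forecaster pictured C4 bridging the two nitrogens at the saddle point. It reasoned that C4 would lose much of its amide conjugation there. The forecaster argued that the lone pair on N2 would be partly delocalised into the pyridyl ring and that N2 would be a weaker nucleophile for it. It thought the acetyl group should migrate reasonably well since its carbonyl oxygen could carry negative charge.

And the far end of the step? The forecaster reasoned that the reactant would keep a well-conjugated amide on N7. It argued that the product would share the N2 lone pair between the carbonyl and the pyridyl ring. That sharing should weaken the amide conjugation, and the new N7-C8 double bond should offer nothing comparable. The forecaster concluded that the product would lie above the reactant.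

Now we need numbers, and a convention for them. Here the level is ωB97M-V/def2-TZVP//B3LYP-D3(BJ)/def2-SVP in the gas phase, energies are told in electronic energy and a barrier is measured from the reactant at its lowest located minimum, save where something else is named. We begin with the bare electronic energy, where the calculation gives a barrier that comes to 31.2 kcal/mol in electronic energy above the reactant at its lowest located minimum at ωB97M-V/def2-TZVP//B3LYP-D3(BJ)/def2-SVP in the gas phase. The blind forecast of 35.0 kcal/mol for the barrier in electronic energy above the reactant at its lowest located minimum at ωB97M-V/def2-TZVP//B3LYP-D3(BJ)/def2-SVP in the gas phase came out 3.8 kcal/mol too high.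

Next we walk through the kinds of energy for this same saddle point. Zero-point energy brings us to a barrier that comes to 29.4 kcal/mol in electronic energy with zero-point energy above the reactant at its lowest located minimum at ωB97M-V/def2-TZVP//B3LYP-D3(BJ)/def2-SVP in the gas phase. Enthalpy goes on the board as a barrier that comes to 29.4 kcal/mol in enthalpy above the reactant at its lowest located minimum at ωB97M-V/def2-TZVP//B3LYP-D3(BJ)/def2-SVP in the gas phase. The harmonic free energy stands as a barrier that comes to 30.0 kcal/mol in free energy (harmonic, 1 atm) above the reactant at its lowest located minimum at ωB97M-V/def2-TZVP//B3LYP-D3(BJ)/def2-SVP in the gas phase. Treating the low modes after Grimme, we write a barrier that comes to 29.6 kcal/mol in free energy (low modes after Grimme, 1 atm) above the reactant at its lowest located minimum at ωB97M-V/def2-TZVP//B3LYP-D3(BJ)/def2-SVP in the gas phase. A standard state is the reference concentration or pressure at which a dissolved species is assigned its free energy. Referred to the other standard state, the harmonic free energy is a barrier that comes to 30.0 kcal/mol in free energy (harmonic, 1 M) above the reactant at its lowest located minimum at ωB97M-V/def2-TZVP//B3LYP-D3(BJ)/def2-SVP in the gas phase. The Grimme treatment in that state is a barrier that comes to 29.6 kcal/mol in free energy (low modes after Grimme, 1 M) above the reactant at its lowest located minimum at ωB97M-V/def2-TZVP//B3LYP-D3(BJ)/def2-SVP in the gas phase.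

Now we go to where the step leads. The path shows a reaction energy that comes to 4.9 kcal/mol in electronic energy between the minima at the two ends of the path at ωB97M-V/def2-TZVP//B3LYP-D3(BJ)/def2-SVP in the gas phase. We note a reaction energy that comes to 4.9 kcal/mol in electronic energy between the reactant and the product, each at its lowest located minimum at ωB97M-V/def2-TZVP//B3LYP-D3(BJ)/def2-SVP in the gas phase. The board carries a reaction energy that comes to 6.0 kcal/mol in electronic energy between the minima at the two ends of the path at B3LYP-D3(BJ)/def2-SVP in the gas phase. The blind forecast of 3.0 kcal/mol for the reaction energy in electronic energy between the reactant and the product, each at its lowest located minimum at ωB97M-V/def2-TZVP//B3LYP-D3(BJ)/def2-SVP in the gas phase came out 1.9 kcal/mol too low, which counts as a hit.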